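`COC[C@@H]1C[C@H:6]2[CH:7]=[CH:5][C@:9]1(C(=O)OC)[C:4](=O)[O:1]2`

On the left of the drawing, C9 carries a methyl ester group, and the unlabelled ring carbon next to C9 carries a methoxymethyl group: `COC[C@@H]1C[C@H:6]2[CH:7]=[CH:5][C@:9]1(C(=O)OC)[C:4](=O)[O:1]2>>COC[C@@H]1C[CH:6]=[CH:7][CH:5]=[C:9]1C(=O)OC.O=[C:4]=[O:1]`. As drawn, from left to right, this step is a retro-Diels-Alder loss of carbon dioxide from the bicyclic adduct of a 2-pyrone and an alkene.

C6 and C9 are the ring junctions of the adduct. One bridge between them is C7 and C5, joined by a double bond. Another is O1 and C4, a ring ester with a carbonyl oxygen on C4. The remaining bridge is a methylene on C6 and the carbon with the methoxymethyl group on C9. C6 holds one hydrogen and is bonded to O1, C7 and that methylene. C9 holds no hydrogen: its four bonds run to C5, C4, the ester carbon and the carbon with the methoxymethyl group.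

The product side has two separate molecules. One is a ring of six carbons with two double bonds, a cyclohexadiene. The other is carbon dioxide, made up of C4, O1 and the carbonyl oxygen of the bridge. Two bonds break: C9-C4 and C6-O1. C5-C7 drops to a single bond, while C7-C6 and C9-C5 each rise to a double bond. O1-C4 rises to a double bond as well. In the cyclohexadiene, the methyl ester group sits on C9, a carbon of the double bond to C5, and C6 holds a double bond to C7.

All energies are electronic energies in the gas phase; by reaction energy is meant the difference between the separate, relaxed molecules of the two sides; one set of geometries, optimised at B3LYP-D3(BJ)/def2-SVP, serves both levels. From B3LYP/def2-SVP to B3LYP-D3(BJ)/def2-SVP this step's reaction energy goes from -17.4 kcal/mol to -9.5 kcal/mol: a shift of +7.9 kcal/mol. For this class (384 counted steps), the shift has its median at +6.2 kcal/mol; +5.5 kcal/mol to +7.2 kcal/mol holds eight of ten; this step is among those counted and lies over that span. As to a further step of the class, add 6.2 kcal/mol to the value at B3LYP/def2-SVP, and the result estimates its reaction energy at B3LYP-D3(BJ)/def2-SVP, allowing 1.0 kcal/mol (how far the span above reaches from its median); the margin is on the shift between the two levels alone, not on how accurate either level is. Applied to this step, the rule turns -17.4 kcal/mol into -11.2 kcal/mol (plus 6.2 kcal/mol); the calculation at B3LYP-D3(BJ)/def2-SVP has -9.5 kcal/mol, a gap of 1.7 kcal/mol, outside the margin.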